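`C[CH:3]=[N+:2]=[N-:1].C[C:7]#[C:4]CO`

Which bonds between C3, C4, N1 and C7 have to be made in `C[CH:3]=[N+:2]=[N-:1].C[C:7]#[C:4]CO>>C[C@@H:3]1[N:2]=[N:1][C:7](C)=[C:4]1CO`?

The step drawn here, read from left to right, is a 1,3-dipolar cycloaddition of a diazo compound to an alkyne.

Two bonds form: C3-C4 and N1-C7.

What are the two molecules on the left? One is diazoethane. Its C3 carries a methyl group and one hydrogen and is double-bonded to N2, which bears the positive formal charge; the terminal N1 bears the negative one. The other is an alkyne with a methyl group on C7 and a hydroxymethyl group on C4.

What stands on the right? One neutral molecule, with a five-membered ring of C3, N2, N1, C7 and C4. C3 is a stereocentre there, bearing methyl, hydrogen, N2 and C4, and one configuration is drawn.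

Which bonds are lost? None outright: C3-N2 drops to a single bond, and C4-C7 drops to a double bond.

The two levels differ in how the energy is computed, not in the structures: the geometries are those of B3LYP-D3(BJ)/def2-SVP; all energies are electronic energies in the gas phase; by reaction energy is meant the difference between the separate, relaxed molecules of the two sides.

For this step the calculation gives a reaction energy of -56.7 kcal/mol at B3LYP-D3(BJ)/def2-SVP and of -58.9 kcal/mol at ωB97M-V/def2-TZVP; the shift is -2.2 kcal/mol.

In this class, with 479 steps counted, the median shift is -2.4 kcal/mol, with eight of ten between -4.2 kcal/mol and -0.6 kcal/mol; this step, one of those counted, lies inside that span.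

For a further step of this class, take 2.4 kcal/mol off its reaction energy at B3LYP-D3(BJ)/def2-SVP to estimate the one at ωB97M-V/def2-TZVP, give or take 1.8 kcal/mol, that span's farthest reach from its median; such a margin covers the move from one level to the other and says nothing of the error left at the second.

Worked on this step, -56.7 kcal/mol less 2.4 kcal/mol makes -59.1 kcal/mol, against -58.9 kcal/mol at ωB97M-V/def2-TZVP, a gap of 0.2 kcal/mol, inside the margin.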